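Which bonds are made and broken in `C[Si](C)(C)[C:6]([CH:3]=[CH2:8])=[N+:7]=[N-:1]>>C[Si](C)(C)[C:6]1=[CH:3][CH2:8][N:1]=[N:7]1`, and what reaction energy does the calculation give for the step? As drawn, from left to right, this step is a 1,5-electrocyclisation of a vinyldiazo compound to a 3H-pyrazole. One bond has to be made, C8-N1. No bond has to be broken. The new bond joins the end carbon of the vinyl group to the terminal nitrogen of the diazo unit. The reactant is an open-chain diazo compound whose diazo carbon, C6, bears that vinyl group and a trimethylsilyl group. Its central nitrogen N7 has a formal positive charge and its terminal nitrogen N1 a formal negative one. The product is a five-membered ring of three carbons and two nitrogens, with no formal charge on any atom. Between the two drawings, C3-C6 rises to a double bond, C8-C3 drops to a single bond, and C6-N7 drops to a single bond. At the reacting atoms, C8 carries two hydrogens, C3 carries one, and N1 carries none. In this class one molecule becomes another; both reaction energies are taken between the reactant and the product, each at its lowest located minimum, the reactant side's energy being taken off the product side's; energies, geometries and harmonic frequencies alike come from B3LYP-D3(BJ)/def2-SVP, gas phase; each species counts as an ideal gas at 1 atm, 298.15 K. For this step the calculation gives a reaction energy of -1.8 kcal/mol in electronic energy and of 0.2 kcal/mol in free energy: its correction is +2.0 kcal/mol. The entropy term alone comes to +1.8 kcal/mol: as many molecules leave as entered, and what changes is mostly vibration; beside the entropy term stands +0.2 kcal/mol of zero-point energy and thermal enthalpy. Class aside, over 14,077 computed steps in which one molecule becomes another, none larger than 26 non-hydrogen atoms, the median of the corrections is 0.0 kcal/mol and four in five fall between -1.7 kcal/mol and +2.8 kcal/mol; for a step whose class is not counted, that gives: the electronic reaction energy as it stands, margin 2.8 kcal/mol. For the 97 steps counted in this class alone the correction has a median of +1.8 kcal/mol and spans +1.0 kcal/mol to +2.4 kcal/mol in four cases of five; this step lies inside that range. On a further step of the class the estimate of the reaction energy in free energy is its electronic reaction energy plus 1.8 kcal/mol, give or take 0.8 kcal/mol, that range's farthest reach from its median; neither margin says how accurate a reaction energy is at this level: each measures the spread of the correction. Worked on this step, the rule by the count of molecules keeps -1.8 kcal/mol; computed: 0.2 kcal/mol; 2.0 kcal/mol apart, inside the count's margin of 2.8 kcal/mol. With the class's median instead, -1.8 kcal/mol plus 1.8 kcal/mol makes 0.0 kcal/mol, 0.2 kcal/mol away from the computed 0.2 kcal/mol, inside the class's margin of 0.8 kcal/mol; on this step the class's rule is the closer of the two. This step's electronic reaction energy is better taken from ωB97M-V/def2-TZVP, which on the same geometries gives -9.3 kcal/mol. In free energy that makes -7.3 kcal/mol, which is downhill, not uphill.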